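Before anything is claimed, what do the drawings themselves say? The dipole `[CH2:2]=[NH+:4][CH2-:7]` is a chain of three heavy atoms: the methylene end C2, the nitrogen N4 in the middle, and the methylene end C7. Neither carbon end bears a substituent. N4 holds one hydrogen and the formal plus charge, and the minus charge is drawn on C7. The partner `C[CH:3]=[CH2:1]` has its double bond between C1 and C3. C1 is a bare methylene end, and C3 bears the one substituent found anywhere in the two molecules, a methyl group.

Which bonds have to change? Two new bonds form, C2-C1 and C7-C3. C2 joins the bare methylene end C1, and C7 joins C3, the carbon with the methyl group. C2-N4 drops to a single bond, and so does C1-C3. A ring of five atoms closes, made of C1, C2, N4, C7 and C3, with the methyl group on C3.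

Is there a fork at all, when both routes make the same bonds? Path 1 is drawn as `[CH2:2]=[NH+:4][CH2-:7].C[CH:3]=[CH2:1]>>C[C@@H:3]1[CH2:7][NH:4][CH2:2][CH2:1]1`, and path 2 as `[CH2:2]=[NH+:4][CH2-:7].C[CH:3]=[CH2:1]>>C[C@H:3]1[CH2:7][NH:4][CH2:2][CH2:1]1`. The two drawings differ at one place, the configuration at C3. The drawn products are mirror images, and the hand shown is arbitrary, since each path gives both enantiomers. On both paths the reacting atoms form a ring of five atoms at the transition state. The names set the paths apart, with methyl as the reference group: path 1 goes through an endo transition state, path 2 through an exo one.

What would one guess from this alone? The forecaster reasoned that the dipole carried no unsaturated group that could reward the endo arrangement. The forecaster thought that the methyl group would meet repulsion from the hydrogens on C7 and N4 in that arrangement, and that the exo arrangement would be almost free of it. The forecaster expected that path 2 would have the lower barrier.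

The setting, unless another is named: electronic energy, ωB97M-V/def2-TZVP//B3LYP-D3(BJ)/def2-SVP, the gas phase, with a barrier measured from the separated molecules. The blind forecast that path 2 would have the lower barrier does not hold: the barrier in electronic energy above the separated molecules at ωB97M-V/def2-TZVP//B3LYP-D3(BJ)/def2-SVP in the gas phase on path 2, 1.5 kcal/mol, and that on path 1, 1.7 kcal/mol, are about the same.

Two heights leave open how each transition state is built. How far have the bonds changed there? By bond order is meant the Wiberg bond order in the IAO basis, at B3LYP-D3(BJ)/def2-SVP. As for the place on the path, the transition state is early in both paths. Does one of the two new bonds run in advance of the other on either path? C2-C1 and C7-C3 are about equally far along at the transition state of path 1, and C2-C1 and C7-C3 are about equally far along at the transition state of path 2. How is the change shared out at the two transition states? The two paths are about the same in the mean share of their change in bond order that the two forming bonds have made, the share of its change in bond order that C2-C1 has made, the share of its change in bond order that C7-C3 has made and the synchronicity, all at the transition state. What stays different between them is the name, endo for path 1 and exo for path 2.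

How far apart are the two barriers? The barrier in electronic energy above the separated molecules at ωB97M-V/def2-TZVP//B3LYP-D3(BJ)/def2-SVP in the gas phase of path 1 and that of path 2 lie 0.2 kcal/mol apart, which counts as about the same. Put as a question of rank, path 2 and path 1 lie too close to name a winner.

What of the two drawn products, which differ at a single centre? The reaction energy in electronic energy between the separate, relaxed molecules of the two sides at ωB97M-V/def2-TZVP//B3LYP-D3(BJ)/def2-SVP in the gas phase on path 2, -72.0 kcal/mol, and that on path 1, -72.0 kcal/mol, are about the same.

One check remains for a sceptic: what do the barriers look like at the level of the geometries themselves? The barrier in electronic energy above the separated molecules at B3LYP-D3(BJ)/def2-SVP in the gas phase on path 2, -0.7 kcal/mol, and that on path 1, -0.5 kcal/mol, are about the same.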